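What is the barrier of the step `C[C:4]1=[CH:2]CC[CH:7]=[CH:6]1.c1coc([CH:9]=[O:1])n1>>C[C:4]1=[CH:6][C@H:7]2CC[C@@H:2]1[C@H:9](c1ncco1)[O:1]2`, and from where is it counted? Two bonds have to form, C2-C9 and C7-O1. On the ring of `C[C:4]1=[CH:2]CC[CH:7]=[CH:6]1`, C2-C4 drops to a single bond, C6-C7 drops to a single bond and C4-C6 rises to a double bond. In `[O:1]=[CH:9]c1ncco1`, C9-O1 drops to a single bond. The product `C[C:4]1=[CH:6][C@H:7]2CC[C@@H:2]1[C@H:9](c1ncco1)[O:1]2` holds a new bridge of C9 and O1 between C2 and C7. At the transition state the reacting atoms form a ring of six atoms, and the shape is exo. The step drawn here, read from left to right, is a hetero-Diels-Alder reaction of a diene with a heterodienophile.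

How high does the saddle point lie, how does that height change from one kind of energy to the next, and which minimum serves as the zero? Unless something else is named, an energy here is an electronic energy at ωB97M-V/def2-TZVP on geometries from B3LYP-D3(BJ)/def2-SVP in the gas phase and a barrier is counted from the separated molecules. For the bare electronic energy, the calculation gives the step a 20.8 kcal/mol barrier in electronic energy above the separated molecules at ωB97M-V/def2-TZVP//B3LYP-D3(BJ)/def2-SVP in the gas phase. With zero-point energy, the step has a 22.3 kcal/mol barrier in electronic energy with zero-point energy above the separated molecules at ωB97M-V/def2-TZVP//B3LYP-D3(BJ)/def2-SVP in the gas phase. Enthalpy comes out as a 21.7 kcal/mol barrier in enthalpy above the separated molecules at ωB97M-V/def2-TZVP//B3LYP-D3(BJ)/def2-SVP in the gas phase.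

The free energy of activation is the free energy of the saddle point minus the free energy of the chosen starting state, for a stated standard state. The step then has a 34.9 kcal/mol barrier in free energy (harmonic, 1 atm) above the separated molecules at ωB97M-V/def2-TZVP//B3LYP-D3(BJ)/def2-SVP in the gas phase. The treatment of the low modes brings a 36.1 kcal/mol barrier in free energy (low modes after Grimme, 1 atm) above the separated molecules at ωB97M-V/def2-TZVP//B3LYP-D3(BJ)/def2-SVP in the gas phase. A change of standard state brings a 33.0 kcal/mol barrier in free energy (harmonic, 1 M) above the separated molecules at ωB97M-V/def2-TZVP//B3LYP-D3(BJ)/def2-SVP in the gas phase. The same change with the low-mode treatment brings a 34.2 kcal/mol barrier in free energy (low modes after Grimme, 1 M) above the separated molecules at ωB97M-V/def2-TZVP//B3LYP-D3(BJ)/def2-SVP in the gas phase.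

All of these numbers start from the separated molecules. The two partners also form a complex, and this minimum at the reactant end of the path is a starting point of its own. From there the step has a 25.6 kcal/mol barrier in electronic energy above the complex of the two partners at ωB97M-V/def2-TZVP//B3LYP-D3(BJ)/def2-SVP in the gas phase. Free energy from the same minimum gives a 27.8 kcal/mol barrier in free energy (harmonic, 1 atm) above the complex of the two partners at ωB97M-V/def2-TZVP//B3LYP-D3(BJ)/def2-SVP in the gas phase. How far apart do the two zeros lie? Counted from the complex of the two partners the barrier in electronic energy at B3LYP-D3(BJ)/def2-SVP in the gas phase is 7.7 kcal/mol higher than counted from the separated molecules. The depth of the complex is no sharp number here: in a double-zeta basis close partners borrow each other's basis functions, and that lowers both the complex and the transition state by a few kcal/mol against the separated molecules.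

Where does the step lead? The step has a reaction energy of -17.4 kcal/mol in electronic energy between the minima at the two ends of the path at ωB97M-V/def2-TZVP//B3LYP-D3(BJ)/def2-SVP in the gas phase. The path has a reaction energy of -11.8 kcal/mol in electronic energy between the minima at the two ends of the path at B3LYP-D3(BJ)/def2-SVP in the gas phase.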